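`C/[N:6]=[N+:1](/C)[O-:3].CO[CH:5]=[CH2:7]`

Let us begin with the ring of five atoms in which the bonds change. Three of its atoms, N6, N1 and O3, come from `C/[N:6]=[N+:1](/C)[O-:3]`, and the other two, C5 and C7, come from `[CH2:7]=[CH:5]OC`. We write them in order around the board: C5, N6, N1, O3, C7, and back to C5. In the first molecule, N6 is double-bonded to N1, each of these two nitrogens carries a methyl group, and O3 is bonded to N1. N1 bears the positive formal charge and O3 the negative one. In the second molecule, C5 carries the methoxy group and C7 is the methylene end of the double bond.

N6 and O3 are the two ends of the chain of three atoms, and C5 and C7 are the two ends of the carbon unit. Two new bonds close the ring: N6-C5 forms at the carbon with the methoxy group, and O3-C7 forms at the methylene end. N6-N1 drops to a single bond, and C5-C7 drops to a single bond. N1-O3 is drawn as a single bond on both sides. The product, `CO[C@@H]1CON(C)N1C`, carries no formal charges. The transition state we follow is endo.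

What do we want to know? How high is the transition state? Where on the path does it lie? And do the two new bonds change together, or one after the other?

Two conventions go on the board now. The level is B3LYP-D3(BJ)/def2-SVP in the gas phase and the energies are given in electronic energy, unless something else is named; a barrier is counted from the complex of the two partners. Alongside that, by bond order is meant the Wiberg bond order in the IAO basis.

We walk from the reactant end to the product end. At each stop we read the energy, and then the length and bond order of each of the two new contacts. Our stop on the climb is this one. 23% into the stretch of the path in which the bonds change, the electronic energy at B3LYP-D3(BJ)/def2-SVP in the gas phase stands at 21.2 kcal/mol above the complex of the two partners; N6-C5 is 2.34 Å long (bond order 0.15), O3-C7 is 2.24 Å long (0.15).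

Now we go up to the transition state itself. Reaching it takes a barrier in electronic energy above the complex of the two partners at B3LYP-D3(BJ)/def2-SVP in the gas phase that comes to 29.7 kcal/mol. Beside that number we write a barrier in electronic energy above the complex of the two partners at ωB97M-V/def2-TZVP//B3LYP-D3(BJ)/def2-SVP in the gas phase that comes to 33.0 kcal/mol.

Where on the stretch does this saddle point sit? The transition state lies at 50% of the stretch of the path in which the bonds change, and judged by how far the bond changes have come, the transition state is central.

Next we set the two new bonds against each other, one at the carbon with the methoxy group and one at the methylene end. Do they go one after the other, or as a pair? N6-C5 reaches half of its change at 55% of the stretch of the path in which the bonds change, and O3-C7 reaches half of its change at 53% of that stretch. For the whole path, along the path O3-C7 and N6-C5 change together.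

Then we walk on toward the product end and look at the same two contacts in the closing ring. 97% into the stretch of the path in which the bonds change, the electronic energy at B3LYP-D3(BJ)/def2-SVP in the gas phase stands at 1.4 kcal/mol below the complex of the two partners; N6-C5 is 1.59 Å long (bond order 0.90), O3-C7 is 1.52 Å long (0.92).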